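`CC/[CH:6]=[O+:2]/[BH3-:7]`

The forecaster thought first of the bond from the oxygen O2 to boron and of the hydrogen H7 on that boron. The step as drawn is `CC/[CH:6]=[O+:2]/[BH3-:7]>>CC[CH2:6][O:2][BH2:7]`. As drawn, from left to right, this step is a hydride shift from boron to carbon in the Lewis adduct of a borane and a carbonyl compound.

What changes in the drawing? H7 leaves B7 and joins C6. The B7-H7 bond breaks, the H7-C6 bond forms, and the C6-O2 bond drops to a single bond. O2 stays attached to both C6 and B7.

How high should the barrier be? The forecaster reasoned that boron on O2 would leave C6 strongly electron-poor. It also reasoned that H7 would behave as a hydride, ready to move. The forecaster thought that the ethyl group on C6 would soften this electrophilicity slightly, and it expected a barrier a little above that of the simplest aldehyde. Even so, the step should be very easy, since the charges in the complex would already be primed for collapse and the hydride would have only a short way to travel. The forecaster assumed that the rest of the molecule would need only slight reorganisation.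

What should the transition state look like? The forecaster reasoned that a strong boron-oxygen single bond and a carbon-hydrogen bond would replace a weak coordinate bond and a carbon-oxygen pi bond. It expected a strongly downhill step with a low barrier, and it judged that such a step should have an early transition state. The boron-hydrogen bond should be stretched modestly beyond its normal length. The new carbon-hydrogen bond should still be long and only partly formed.

Now to the energy. For this step, barriers are counted from the minimum at the reactant end of the path; unless something else is named they are given in electronic energy with zero-point energy, in the gas phase, at ωB97M-V/def2-TZVP//B3LYP-D3(BJ)/def2-SVP. The calculation gives a barrier in electronic energy with zero-point energy above the minimum at the reactant end of the path at ωB97M-V/def2-TZVP//B3LYP-D3(BJ)/def2-SVP in the gas phase that comes to 12.6 kcal/mol. The blind forecast of 8.0 kcal/mol for the barrier in electronic energy with zero-point energy above the minimum at the reactant end of the path at ωB97M-V/def2-TZVP//B3LYP-D3(BJ)/def2-SVP in the gas phase was 4.6 kcal/mol too low. The step as a whole comes with a -35.3 kcal/mol reaction energy in electronic energy with zero-point energy between the minima at the two ends of the path at ωB97M-V/def2-TZVP//B3LYP-D3(BJ)/def2-SVP in the gas phase.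

Where do the migrating hydrogen and its two neighbours stand at the saddle point? On the carbon side, the optimised structure has H7-C6 measuring 2.11 Å at the transition state, against H7-C6 measuring 1.10 Å at the product end of the path. The blind forecast of 1.45 Å for H7-C6 at the transition state was 0.66 Å too short.

The boron side comes next. For the bond being broken, the computed path has B7-H7 measuring 1.22 Å at the reactant end of the path and B7-H7 measuring 1.24 Å at the transition state. The forecast of 1.33 Å for B7-H7 was 0.09 Å too long, which counts as a hit.

How far has the bonding changed at that point? The bond orders are of Wiberg's kind, in the IAO basis and the charges are IAO charges, at B3LYP-D3(BJ)/def2-SVP. The calculation finds a bond order of 0.06 for H7-C6 at the transition state and a bond order of 0.88 for B7-H7. The bonds at O2 carry a bond order of 1.54 for C6-O2 and a bond order of 0.54 for B7-O2. H7-C6 has covered 3% of the way to its product bond order, and B7-H7 has covered 8% of the way to its product bond order. On average the two forming and breaking bonds stand at 6% of their change in bond order. The blind forecast that the transition state would be early holds: the transition state is early.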